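One bond has to be made in `F[C+]([CH:3]=[CH2:8])[C:1](Cl)=[CH2:7]>>FC1=[C:1](Cl)[CH2:7][CH2:8][CH+:3]1`: C8-C7, which joins the two methylene ends of the cation. No bond has to break outright in this drawing. C8-C3 drops to a single bond, and C1-C7 drops to a single bond as well. The new double bond of the product stands between C1 and the carbon that bears fluorine, and the formal positive charge moves from that carbon to C3.

The step drawn here, read from left to right, is a 4 pi electrocyclic ring closure of a pentadienyl cation.

The fluorine sits on the central carbon, which links the two arms of the reactant. The chlorine sits on C1, next to the methylene carbon C7. C3, on the other arm, bears hydrogen alone. The product holds a five-membered ring.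

Several things stay open at this stage. How far apart are C8 and C7 at the transition state, and how much of their bond exists there? Have the two double bonds given up anything by that point? Does either methylene carbon change its charge on the way? How high is the climb, and where does the step end?

By bond order is meant the Wiberg bond order in the IAO basis, by charge the IAO charge, at B3LYP-D3(BJ)/def2-SVP. The saddle point has a single imaginary frequency of 358i cm-1. Its geometry shows a C8-C7 distance of 2.31 Å at the transition state, against a C8-C7 distance of 1.54 Å at the product end of the path. The electron distribution at the saddle point gives C8-C7 with a bond order of 0.34 at the transition state, alongside C8-C3 with a bond order of 1.46 and C1-C7 with a bond order of 1.45. Put as progress, C8-C7 has covered 30% of the way to its product bond order. The transition state is early, and the path runs in one stage.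

Turning to the methylene carbons, the calculation has C8 with a charge of -0.11 e at the reactant end of the path, beside C8 with a charge of -0.14 e at the transition state. The other end of the new bond shows C7 with a charge of -0.15 e at the reactant end of the path, beside C7 with a charge of -0.17 e at the transition state.

Now for the height of the climb. Energies are given in free energy (harmonic, 1 M) at PBE0-D3(BJ)/def2-TZVP//B3LYP-D3(BJ)/def2-SVP in the gas phase, unless something else is named, and a barrier is counted from the reactant at its lowest located minimum. To reach the saddle point, the cation has to pass a barrier in free energy (harmonic, 1 M) above the reactant at its lowest located minimum at PBE0-D3(BJ)/def2-TZVP//B3LYP-D3(BJ)/def2-SVP in the gas phase that comes to 11.6 kcal/mol. The step closes with a reaction energy of -23.9 kcal/mol in free energy (harmonic, 1 M) between the separate, relaxed molecules of the two sides at PBE0-D3(BJ)/def2-TZVP//B3LYP-D3(BJ)/def2-SVP in the gas phase.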